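Three groups stand on the reacting chain of `C=C/[CH:5]=[CH:1]\[CH:8]=[C:3](\F)[CH2:6]C(=O)OC>>C=C[CH2:5]/[CH:1]=[CH:8]\[C:3](F)=[CH:6]\C(=O)OC`. C6 carries the ester group and H6, C3 next to it carries the fluorine, and C5 at the other end of the chain carries the vinyl group. Between them lie C8 and C1, each with one hydrogen.

As drawn, from left to right, this step is a [1,5]-sigmatropic hydrogen shift.

H6-C6 breaks and H6-C5 forms. In the drawn structures C6-C3 rises to a double bond and C8-C1 rises to a double bond, while C3-C8 drops to a single bond and C1-C5 drops to a single bond. C5 ends with two hydrogens in the product, and the ester group stands on a doubly bonded C6.

From the structures the forecaster reasoned that the ester carbonyl would gain conjugation with a diene in the product. It reasoned that the triene conjugation of the reactant would be lost at C5. It judged the carbonyl conjugation to be worth more than the third double bond of a plain triene, so it expected the product to lie below the reactant. For the barrier the forecaster reasoned that the carbonyl would weaken the H6-C6 bond. It thought that developing conjugation with the ester should help the transition state. The forecaster judged that the cis geometry needed was already built into the chain. It expected a barrier a little below that of an unsubstituted shift in an acyclic diene.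

Throughout, the level is ωB97M-V/def2-TZVP//B3LYP-D3(BJ)/def2-SVP in the gas phase and the energies are given in electronic energy, unless something else is named; a barrier is counted from the reactant at its lowest located minimum. For the passage of H6 from C6 to C5, the calculation finds a barrier in electronic energy above the reactant at its lowest located minimum at ωB97M-V/def2-TZVP//B3LYP-D3(BJ)/def2-SVP in the gas phase that comes to 42.7 kcal/mol. On the height of this climb, the blind forecast of 31.0 kcal/mol for the barrier in electronic energy above the reactant at its lowest located minimum at ωB97M-V/def2-TZVP//B3LYP-D3(BJ)/def2-SVP in the gas phase was 11.7 kcal/mol too low.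

The same geometries can be read at other levels. On the geometries optimised at B3LYP-D3(BJ)/def2-SVP, the saddle point's and those of the minima on both sides, the barrier in electronic energy above the reactant at its lowest located minimum in the gas phase comes to 40.3 kcal/mol at B3LYP-D3(BJ)/def2-SVP, 42.8 kcal/mol at B3LYP/6-31G(d), 43.4 kcal/mol at M06-2X/def2-TZVP, 43.1 kcal/mol at ωB97X-D/def2-TZVP and 42.7 kcal/mol at ωB97M-V/def2-TZVP. The geometry's own level serves as the reference for the shifts. Set against B3LYP-D3(BJ)/def2-SVP, B3LYP/6-31G(d)//B3LYP-D3(BJ)/def2-SVP raises the barrier, counted from the reactant at its lowest located minimum, by 2.5 kcal/mol, both in electronic energy in the gas phase. In the same comparison, set against B3LYP-D3(BJ)/def2-SVP, M06-2X/def2-TZVP//B3LYP-D3(BJ)/def2-SVP raises the barrier, counted from the reactant at its lowest located minimum, by 3.1 kcal/mol, both in electronic energy in the gas phase. Likewise, set against B3LYP-D3(BJ)/def2-SVP, ωB97X-D/def2-TZVP//B3LYP-D3(BJ)/def2-SVP raises the barrier, counted from the reactant at its lowest located minimum, by 2.8 kcal/mol, both in electronic energy in the gas phase.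

Continuum solvent comes last. Going from the gas phase to a conductor-like polarizable continuum model of acetonitrile at B3LYP-D3(BJ)/def2-SVP, in electronic energy, moves the barrier, counted from the reactant at its lowest located minimum, by 0.1 kcal/mol, which counts as about the same. In the second model of that solvent, going from the gas phase to the SMD (solvation model based on density) continuum model of acetonitrile at B3LYP-D3(BJ)/def2-SVP, in electronic energy, moves the barrier, counted from the reactant at its lowest located minimum, by 0.5 kcal/mol, which counts as about the same. Going from the gas phase to a conductor-like polarizable continuum model of toluene at B3LYP-D3(BJ)/def2-SVP, in electronic energy, moves the barrier, counted from the reactant at its lowest located minimum, by 0.1 kcal/mol, which counts as about the same. The remaining case reads alike in form: going from the gas phase to the SMD (solvation model based on density) continuum model of toluene at B3LYP-D3(BJ)/def2-SVP, in electronic energy, moves the barrier, counted from the reactant at its lowest located minimum, by 0.2 kcal/mol, which counts as about the same.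

The step leads on to the product. The path has a reaction energy in electronic energy between the minima at the two ends of the path at ωB97M-V/def2-TZVP//B3LYP-D3(BJ)/def2-SVP in the gas phase that comes to 5.1 kcal/mol. The two sides show a reaction energy in electronic energy between the separate, relaxed molecules of the two sides at ωB97M-V/def2-TZVP//B3LYP-D3(BJ)/def2-SVP in the gas phase that comes to 5.1 kcal/mol. The geometry's own level gives a reaction energy in electronic energy between the minima at the two ends of the path at B3LYP-D3(BJ)/def2-SVP in the gas phase that comes to 5.6 kcal/mol. The blind forecast of -4.0 kcal/mol for the reaction energy in electronic energy between the separate, relaxed molecules of the two sides at ωB97M-V/def2-TZVP//B3LYP-D3(BJ)/def2-SVP in the gas phase was 9.1 kcal/mol too low.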